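Which bonds change in `O=c1o[cH:4][c:8](-c2ccccc2)[cH:9][cH:1]1.FC(F)[C:2]#[CH:3]>>O=C1O[C@@H:4]2[C:8](c3ccccc3)=[CH:9][C@H:1]1[C:2](C(F)F)=[CH:3]2`, between which labelled atoms, and what does each reacting atom carry?

The step drawn here, read from left to right, is a Diels-Alder reaction of a 2-pyrone with an alkyne.

The pyrone `O=c1[cH:1][cH:9][c:8](-c2ccccc2)[cH:4]o1` is a six-membered ring of five carbons and one oxygen, closed by an ester group: its carbonyl carbon is bound to the ring oxygen. C1 carries one hydrogen and stands next to the carbonyl carbon. C4 carries one hydrogen and is bound to the ring oxygen. C8, the neighbour of C4, carries the phenyl group, and C9, the neighbour of C1, carries one hydrogen. Read with localised bonds, the chain C1, C9, C8, C4 has double bonds at C1-C9 and C8-C4 and a single bond at C9-C8. The alkyne `[CH:3]#[C:2]C(F)F` has its triple bond at C2-C3: C2 carries the difluoromethyl group and C3 carries one hydrogen.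

Two bonds form. C1-C2 forms, joining the ring carbon beside the carbonyl carbon to the alkyne carbon with the difluoromethyl group. C4-C3 forms, joining the ring carbon beside the ring oxygen to the alkyne carbon with the hydrogen. C1-C9 drops to a single bond, and C8-C4 drops to a single bond. C9-C8 rises to a double bond. C2-C3 drops from a triple to a double bond. No bond breaks.

The product `O=C1O[C@H:4]2[CH:3]=[C:2](C(F)F)[C@@H:1]1[CH:9]=[C:8]2c1ccccc1` holds a new six-membered carbon ring through C1, C2, C3, C4, C8 and C9, bridged across C1 and C4 by the ester group. C1 and C4 are now saturated bridgeheads, each bearing one hydrogen.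

In this class two molecules meet at the saddle point; level, geometries and harmonic frequencies: B3LYP-D3(BJ)/def2-SVP, gas phase; both barriers count from the separated molecules. Zero-point energy is what a molecule's vibrations keep at absolute zero; a barrier takes in its change from starting point to saddle point. The barrier goes from 14.0 kcal/mol in electronic energy to 14.8 kcal/mol with zero-point energy: by +0.8 kcal/mol. In the 157 reactions counted for this class the median correction is +0.7 kcal/mol, four in five from +0.5 kcal/mol to +1.0 kcal/mol. Adding 0.7 kcal/mol to the electronic barrier of each of these reactions gave the one with zero-point energy to within 0.3 kcal/mol in at least four cases in five: the margin to keep. For this reaction the sum is 14.7 kcal/mol, the computed barrier 14.8 kcal/mol: a gap of 0.1 kcal/mol, inside the margin.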